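Problem. The reactant `CC(C(=O)O)C(=O)N(C)N` splits into two molecules, `CC=C=O` and `CN(N)C(=O)O`, as written in `C[N:6](N)[C:1](=[O:8])[CH:7](C)[C:5](=O)O>>C[CH:7]=[C:1]=[O:8].C[N:6](N)[C:5](=O)O`. How high is the barrier above the reactant, and what kind of transition state does the step have? The energies are electronic energies at B3LYP-D3/TZVP in the gas phase, each side as the set optimised it, each molecule on its own: the energies and the saddle point come from the RGD1 data set, which assigned the saddle point to this reaction with a trained classifier and reports no path followed from it at a DFT level. Ours are the bond orders (Wiberg, IAO basis) and the IAO charges, at B3LYP-D3(BJ)/def2-SVP on the set's geometries.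

Which bonds change? In the reactant N6 is bonded to C1, and C7 is bonded to both C1 and C5. In the products N6 is bonded to C5. So N6-C5 forms, while C7-C5 breaks and N6-C1 breaks. The drawn C7-C1 bond rises to a double bond. The reacting atoms N6, C1, C7 and C5 form a ring of four atoms at the transition state.

How high should the barrier be? The forecaster reasoned that a four-membered arrangement gives poor orbital overlap. It reasoned that the lone pair on N6 is tied into the amide, so the amide would have to twist at a cost in conjugation. The forecaster judged C5 a weak electrophile, and it thought that the amino and methyl groups would help only slightly. A high barrier was therefore expected.

How stretched should the breaking bonds be? The forecaster pictured strong cleavage of C7-C5 as the carboxyl group shifts to nitrogen. It expected N6-C1 to be markedly lengthened too, though slightly less than C7-C5.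

The calculation finds a 66.3 kcal/mol barrier above the reactant. On that height: the blind forecast of 70.0 kcal/mol for the barrier was 3.7 kcal/mol too high. The two sides differ by a reaction energy of 30.1 kcal/mol. For the back reaction there is a reverse barrier above the separate products that comes to 36.2 kcal/mol.

The optimised saddle point has lengths of 1.56 Å for N6-C5 and 2.16 Å for C7-C5 and 1.67 Å for N6-C1 at the transition state. The forecast of 2.00 Å for C7-C5 was 0.16 Å too short. As for the amide bond, the forecast of 1.90 Å for N6-C1 was 0.23 Å too long.

What kind of transition state is it? In bond orders, the three forming and breaking bonds have made 59% of their change in bond order on average, and this is a central transition state.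

The answer: a barrier of 66.3 kcal/mol above the reactant at B3LYP-D3/TZVP; a central transition state.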